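The reacting carbons of this step lie along one open chain, with the central carbon of a ketene at one end, a terminal methylene at the other and an aryl group on an inner carbon: `COc1cccc(/[C:8]([CH:4]=[CH2:7])=[CH:5]/[CH:6]=[C:1]=O)c1>>COc1cccc([C:8]2=[CH:4][CH2:7][C:1](=O)[CH:6]=[CH:5]2)c1`. As drawn, from left to right, this step is a six-electron ring closure of a dienylketene to a cyclohexa-2,4-dienone. In the reactant, C1 holds the oxygen by one double bond and C6 by a second double bond, and it bears no hydrogen. C6 and C5 each carry one hydrogen and are joined by a single bond. C5 is double-bonded to C8, which bears no hydrogen and has two further carbon substituents. One is the aryl group, a phenyl ring with a methoxy group meta to the point of attachment. The other is a vinyl group, with C4 as its inner carbon, bearing one hydrogen, and C7 as its methylene end. As drawn, C6 stands cis to C4 across the C5-C8 double bond, and trans to the aryl group. The chain C1, C6, C5, C8, C4, C7 carries three double bonds in alternation, and its two end atoms are C1 and C7. C1-C7 forms, and no bond breaks. C1-C6 drops to a single bond, C5-C8 drops to a single bond and C4-C7 drops to a single bond, while C6-C5 rises to a double bond and C8-C4 rises to a double bond. New in the product is a six-membered carbon ring, in which C1 is a ketone carbon, C7 a methylene joined to C1 and C4, and C8 a doubly bonded carbon bearing the aryl group. Gas phase, electronic energies, barriers from the minimum at the reactant end of the path; the geometries come from B3LYP-D3(BJ)/def2-SVP. 6.8 kcal/mol at B3LYP-D3(BJ)/def2-SVP, 7.7 kcal/mol at B3LYP-D3(BJ)/def2-TZVP: this step's barrier moves by +0.9 kcal/mol between the two. For that change the class's median is +1.0 kcal/mol over 44 steps computed alike; eight of ten lie between +0.9 kcal/mol and +1.2 kcal/mol; this step lies at the lower edge of that span. A next step of this class computed alike: its barrier at B3LYP-D3(BJ)/def2-SVP plus the class's median, give or take 0.2 kcal/mol, is what to expect at B3LYP-D3(BJ)/def2-TZVP: it held in eight of ten or more of these steps. Held against this step: the sum, 7.8 kcal/mol, lies 0.1 kcal/mol from the barrier at B3LYP-D3(BJ)/def2-TZVP, 7.7 kcal/mol: inside the allowance.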